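`COC(=O)c1cc[c:3]([C:7](=[O:9])[N-:6][Br:4])cc1`

C3-N6 has to form, C3-C7 has to break and N6-Br4 has to break in this reaction: `COC(=O)c1cc[c:3]([C:7](=[O:9])[N-:6][Br:4])cc1>>COC(=O)c1cc[c:3]([N:6]=[C:7]=[O:9])cc1.[Br-:4]`. On the left stands an anion built on a six-membered ring. The ring carries the ester group on one carbon and, on the ring carbon C3 across from it, the carbonyl carbon C7. C7 holds O9 by a double bond and N6 by a single bond, and N6 holds Br4 and carries the formal minus sign. On the right the ring carbon C3 is bonded to N6 itself, N6 is drawn double to C7, C7 is drawn double to O9, and Br4 stands alone as the ion `[Br-]`. The ring keeps all six of its atoms, and the ester group is drawn alike on both sides and takes no part in the three changes.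

As drawn, from left to right, this step is a Hofmann rearrangement of an N-haloamide anion to an isocyanate and a halide ion.

The atom N6 thus stands in two of the three changes, and C3 stands in two as well. What is open is the place of the transition state on the path and the sequence in which the three bonds change.

Unless something else is named, an energy here is an electronic energy at B3LYP-D3(BJ)/ma-def2-SVP (with p functions on hydrogen) in a conductor-like polarizable continuum model of water, and a barrier is counted from the minimum at the reactant end of the path; the geometries were optimised in that medium too. The charges are IAO charges and the bond orders are of Wiberg's kind, in the IAO basis.

How do the atoms C3, C7, N6 and Br4 stand at a point low on the climb? In the calculation, 3% into the stretch of the path in which the bonds change, the electronic energy at B3LYP-D3(BJ)/ma-def2-SVP (with p functions on hydrogen) in a conductor-like polarizable continuum model of water stands at 4.3 kcal/mol above the minimum at the reactant end of the path; C3-N6 is 2.31 Å long (bond order 0.04), C3-C7 is 1.55 Å long (0.89), N6-Br4 is 2.05 Å long (0.87).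

Where does the transition state lie? The transition state comes at 43% of the stretch of the path in which the bonds change.

How high does it stand? The calculation gives a barrier of 16.4 kcal/mol in electronic energy above the minimum at the reactant end of the path at B3LYP-D3(BJ)/ma-def2-SVP (with p functions on hydrogen) in a conductor-like polarizable continuum model of water. Beside it stands a barrier of 20.6 kcal/mol in electronic energy above the minimum at the reactant end of the path at ωB97M-V/def2-TZVP//B3LYP-D3(BJ)/ma-def2-SVP (with p functions on hydrogen) in a conductor-like polarizable continuum model of water.

How far have the forming and breaking bonds come at that saddle point? The three forming and breaking bonds have made 44% of their change in bond order at the transition state, on average: by that measure (under 40% early, over 60% late) it is central; where it lies on the way, in per cent of the stretch, is another measure.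

Do C3-N6, C3-C7 and N6-Br4 change together or one after the other? Along the path N6-Br4 changes before C3-N6, and along the path N6-Br4 changes before C3-C7.

Where along the stretch does each of the three bonds reach its midpoint? N6-Br4 is half changed at 36% of the stretch of the path in which the bonds change, C3-N6 is half changed at 52% of that stretch, and C3-C7 is half changed at 53% of that stretch.

And how do the bonds compare at the saddle point itself? At the transition state, C3-N6 is less advanced than N6-Br4, and at the transition state, C3-C7 is less advanced than N6-Br4.

What are the lengths and bond orders around N6 and C3 at the transition state? 43% into the stretch of the path in which the bonds change, the electronic energy at B3LYP-D3(BJ)/ma-def2-SVP (with p functions on hydrogen) in a conductor-like polarizable continuum model of water stands at 16.4 kcal/mol above the minimum at the reactant end of the path; C3-N6 is 1.92 Å long (bond order 0.36), C3-C7 is 1.62 Å long (0.65), N6-Br4 is 2.55 Å long (0.32).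

At 43% of that stretch the path is not yet at its end: the energy there lies 60.4 kcal/mol above the minimum at the product end of the path. The step has a reaction energy in electronic energy between the minima at the two ends of the path at B3LYP-D3(BJ)/ma-def2-SVP (with p functions on hydrogen) in a conductor-like polarizable continuum model of water that comes to -44.0 kcal/mol.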